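`N[c:4]1[cH:6]o[c:3](O)[c:1]1N`

The bonds at stake are C3-C6, C3-C1, C1-C4 and C4-C6, all between labelled carbons of `N[c:4]1[cH:6]o[c:3](O)[c:1]1N>>N[C:4]1=[C:1](N)[C:3]2(O)O[CH:6]21`. In this step a carbon-carbon bond forms, an aromatic carbon-carbon bond becomes a double bond, two aromatic carbon-carbon bonds become single bonds and two aromatic carbon-oxygen bonds become single bonds; the steps of its class, steps that start from one molecule, taken from a public data set and computed anew, all share this pattern of bonds between the same elements. The sorting looks at the changing bonds and at which of them share an atom, at nothing beyond in the molecule; the members hold up to 10 non-hydrogen atoms. The reactant is a furan, a five-membered aromatic ring of one oxygen and four carbons, which reads round the ring as oxygen, C3, C1, C4, C6. C3 bears a hydroxyl group, C1 and C4 each bear an amino group, and C6 bears a hydrogen. C3 and C6 are the two carbons bonded to the ring oxygen, and they have no bond to each other in the reactant. The one bond to be made joins them: C3-C6 forms across the ring. No bond breaks in the drawing. C3-C1 drops to a single bond, C4-C6 drops to a single bond, and C1-C4 rises to a double bond that carries the two amino groups. The product is bicyclic: a four-membered ring of C3, C1, C4 and C6 shares the new C3-C6 bond with a three-membered ring of C3, C6 and the oxygen. C3 now bears the hydroxyl group, the oxygen, C1 and C6; C6 bears its hydrogen, the oxygen, C3 and C4. One level throughout, B3LYP-D3(BJ)/def2-SVP, gas phase, geometries and harmonic frequencies included; in this class one molecule passes through the saddle point; each barrier is taken from the minimum at the reactant end of the path. A barrier with zero-point energy is the electronic barrier plus the change in the energy that vibrations retain at absolute zero. For this step the calculation gives 79.6 kcal/mol in electronic energy and 77.7 kcal/mol with zero-point energy: its correction is -1.9 kcal/mol. The class is counted over 57 steps: their median correction is -2.8 kcal/mol, and four in five of them fall between -3.2 kcal/mol and -2.1 kcal/mol; the step told here lies over that range. An estimate for a further step of the class: its electronic barrier with 2.8 kcal/mol taken off, give or take 0.7 kcal/mol; at least four counted steps in five bear that out. 79.6 kcal/mol less 2.8 kcal/mol leaves 76.8 kcal/mol; computed: 77.7 kcal/mol; the gap, 0.9 kcal/mol, lies outside the margin.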